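What bonds change in `O=[C:3]1[O:4][CH2:2][C@H:9]1c1ccccn1>>O=[C:3]=[CH:9]c1ccccn1.[O:4]=[CH2:2]`, and how high is the barrier to get there?

C9-C2 breaks, O4-C3 breaks, C9-C3 rises to a double bond and C2-O4 rises to a double bond. That is the whole list of changes: two bonds break and no new bond forms between atoms that were apart.

Now let us see where those bonds sit. Take the reactant, `O=[C:3]1[O:4][CH2:2][C@H:9]1c1ccccn1`, and walk round its four-membered ring. C3 carries the carbonyl oxygen and is joined to O4 and to C9. O4 is joined to C2, the methylene carbon. C2 is joined to C9, and that closes the ring. C9 holds one hydrogen and the pyridine ring, attached through the carbon next to the ring nitrogen, and C9 is a stereocentre.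

Mark the two breaking bonds on your drawing: C9-C2 and O4-C3 are opposite sides of the ring, so the ring falls into two pieces of two ring atoms each. C3 and C9 stay bonded and leave with the pyridine ring as the ketene `O=[C:3]=[CH:9]c1ccccn1`. C3 now has two double bonds, one to its carbonyl oxygen and one to C9. C9 in the ketene has three neighbours, and its stereocentre is gone. C2 and O4 stay bonded and leave as formaldehyde `[CH2:2]=[O:4]`, with C2 keeping both its hydrogens. The pyridine ring is drawn the same on both sides of the arrow. One molecule goes in and two come out.

What remains to ask is how much energy it takes to reach the saddle point between the lactone and these two fragments.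

Energies are electronic, at B3LYP-D3(BJ)/def2-SVP; the barrier is counted from the minimum at the reactant end of the path; each number in a solvent rests on single points at the gas-phase geometries and is set against the gas phase; 0.5 kcal/mol or less counts as about the same.

For this ring cleavage the calculation finds a barrier of 50.9 kcal/mol in the gas phase.

For acetonitrile, the conductor-like model lowers the barrier by 1.4 kcal/mol; SMD lowers it by 0.7 kcal/mol.

For toluene, the conductor-like model lowers the barrier by 0.6 kcal/mol; SMD raises it by 0.4 kcal/mol: the second counts as about the same as in the gas phase.

In the conductor-like model the barrier comes out 0.8 kcal/mol lower in acetonitrile than in toluene.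

By charge is meant the IAO charge.

The labelled atoms are C2, C3, O4 and C9 of the lactone as drawn, and at them C9-C2 breaks, O4-C3 breaks, C9-C3 rises to a double bond and C2-O4 rises to a double bond.

The labelled atoms bear about as much charge, whatever its sign, at the transition state as at the reactant end of the path.

In every 100 steps computed alike whose labelled atoms bear about as much charge, signs aside, at the transition state, acetonitrile in the conductor-like model lowers the barrier in 51, raises it in 16 and leaves it about the same in 33: this step belongs to the 51 with the lower barrier; in SMD acetonitrile lowers this step's barrier. On the same geometries the more reliable ωB97M-V/def2-TZVP gives this step a gas-phase barrier of 59.0 kcal/mol.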